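Start with the groups on and next to the reacting atoms, read straight off the drawing: `C=C1[C:5](C)=[NH+:9][CH2:3][C@H:2]1[O-:1]>>[H]/[N:9]=[C:5](\C)C(=C)[CH:2]1[O:1][CH2:3]1`.

Sorted by what happens to the bonds, this step stands with steps that start from one molecule, from a public data set, recomputed alike, in which likewise a carbon-oxygen bond forms and a carbon-nitrogen bond breaks. Of a structure only the changing bonds, and which of them have an atom in common, decide on membership; 10 non-hydrogen atoms is the largest member's size.

What does the left-hand structure show you? A five-membered ring of C2, C3, N9, C5 and one unlabelled carbon. That unlabelled carbon stands between C2 and C5 and carries an exocyclic methylene group. C5 bears a methyl group and a double bond to N9. N9 bears one hydrogen and the formal positive charge. C3 is a ring methylene group, bonded to N9 and to C2. And C2? It bears one hydrogen and O1, and O1 carries the formal negative charge. Which bonds must change? C3-O1 forms as a new bond. At the same carbon, C3-N9 breaks, and the five-membered ring opens. What is new on the right-hand side? A three-membered ring of C2, C3 and O1, in which O1 bears no formal charge and is bonded to both carbons. N9, now uncharged, is the end of an open chain: an imine nitrogen that bears its hydrogen and its double bond to C5.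

Both barriers are electronic energies in the gas phase, counted from the minimum at the reactant end of the path, on geometries from B3LYP-D3(BJ)/def2-SVP. This step's barrier reads 26.6 kcal/mol at B3LYP/def2-SVP and 26.5 kcal/mol at B3LYP-D3(BJ)/def2-SVP, a move by -0.1 kcal/mol. The 145 steps of its class computed alike show +0.8 kcal/mol in the median for that change, eight of ten between +0.2 kcal/mol and +1.2 kcal/mol: this step lies under the lower end of that span. For a next step of this class computed alike, add the class's median to its barrier at B3LYP/def2-SVP and allow 0.6 kcal/mol either way for the barrier at B3LYP-D3(BJ)/def2-SVP: of the steps counted, eight of ten or more bear that out. This step's own barriers, 26.6 kcal/mol at B3LYP/def2-SVP and 26.5 kcal/mol at B3LYP-D3(BJ)/def2-SVP, differ by 0.1 kcal/mol; the sum with the median, 27.4 kcal/mol, is 0.9 kcal/mol off, outside the allowance; here the barrier at B3LYP/def2-SVP taken as it is lies nearer than the sum. The 145 steps counted include this step.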